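In `C/[C:3](=[CH:6]/O)[NH:1]O.[NH:9]=[CH2:2]>>C/[C:3]([CH:6](O)[CH2:2][NH2:9])=[N:1]\O`, the bonds to be made are C6-C2 and N9-H1, and the bond to be broken is N1-H1. In this step a carbon-carbon bond forms, a hydrogen-nitrogen bond forms, a hydrogen-nitrogen bond breaks, a carbon-nitrogen single bond becomes a double bond, a carbon-carbon double bond becomes a single bond and a carbon-nitrogen double bond becomes a single bond; the steps of its class, steps that start from two molecules, taken from a public data set and computed anew, all share this pattern of bonds between the same elements. The sorting looks at the changing bonds and at which of them share an atom, at nothing beyond in the molecules; the members hold up to 10 non-hydrogen atoms. One reactant is a three-carbon chain with a double bond between C3 and C6. C3 carries a methyl group and the nitrogen N1, and C6 carries a hydroxyl group and one hydrogen. N1 bears a hydroxyl group and the hydrogen H1. The other reactant is methanimine, with C2 as a methylene end doubly bonded to N9, which bears one hydrogen. H1 moves from N1 to N9, and the new C6-C2 bond joins the two molecules. C6-C3 drops to a single bond, C3-N1 rises to a double bond and C2-N9 drops to a single bond. At the saddle point, C6, C3, N1, H1, N9 and C2 form a ring of six atoms. The product is an oxime at C3-N1, with C6 now a saturated carbon bearing the hydroxyl group and C2 a methylene group that ends in the amino group at N9, which carries two hydrogens. Both barriers are electronic energies in the gas phase, counted from the separated molecules, on geometries from B3LYP-D3(BJ)/def2-SVP. This step's barrier reads 12.3 kcal/mol at M06-2X/def2-TZVP and 14.6 kcal/mol at ωB97M-V/def2-TZVP, a move by +2.3 kcal/mol. That move has a median of +1.0 kcal/mol in its class (34 steps computed alike) and runs from 0.0 kcal/mol to +1.7 kcal/mol in eight of ten: this step lies over the upper end of that span. To estimate the barrier at ωB97M-V/def2-TZVP of a next step computed alike, take its barrier at M06-2X/def2-TZVP, add the median of the class and keep 1.0 kcal/mol as allowance; eight of ten or more of the counted steps lay inside. This step's own barriers, 12.3 kcal/mol at M06-2X/def2-TZVP and 14.6 kcal/mol at ωB97M-V/def2-TZVP, differ by 2.3 kcal/mol; with the median added the sum reads 13.3 kcal/mol and misses by 1.3 kcal/mol: outside the allowance. This step belongs to the 34 steps counted.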